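`COC(=O)c1cccc([N:5]2[CH2:7][C:4]2(C#N)C#N)c1`

Take two bonds, C4-C7 and N5-C7, and keep your eye on them as you read this reaction: `COC(=O)c1cccc([N:5]2[CH2:7][C:4]2(C#N)C#N)c1>>COC(=O)c1cccc([N+:5](=[CH2:7])[C-:4](C#N)C#N)c1`. What becomes of them? C4-C7 breaks. N5-C7 rises to a double bond. Does anything new get joined? No: every pair of atoms bonded on the right is already bonded on the left.

Now read the left side with me. The reactant is an aziridine, a three-membered ring of one nitrogen and two carbons. N5 is the ring nitrogen, and its third substituent is an aryl ring. That aryl ring carries a methyl ester group meta to N5. C4 is the ring carbon with two cyano groups and no hydrogen. C7 is the ring methylene, with two hydrogens. Count the bonds at N5: there are three single bonds, to C4, to C7 and to the aryl ring, and the atom has no formal charge.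

What do you see on the right? The ring is gone. C4 and C7 are joined through N5 alone, in an open chain of three atoms, and the product is an azomethine ylide. N5 has a double bond to C7, a single bond to C4 and a single bond to the aryl ring, and it bears a formal plus charge. C7 keeps its two hydrogens as a methylene end. C4 keeps both cyano groups, has three bonds as drawn, and bears a formal minus charge. The ester group, the cyano groups and the aryl ring are drawn alike on both sides. So the drawing trades an uncharged ring for an open chain with two formal charges on neighbouring atoms.

Between these two structures lies one saddle point. How high is it?

Energies are electronic, at B3LYP-D3(BJ)/def2-SVP; the barrier is counted from the minimum at the reactant end of the path; each number in a solvent rests on single points at the gas-phase geometries and is set against the gas phase; 0.5 kcal/mol or less counts as about the same. The calculation finds a barrier of 24.7 kcal/mol in the gas phase for this ring opening. With the conductor-like model, acetonitrile lowers the barrier by 2.0 kcal/mol; toluene lowers it by 1.0 kcal/mol. With SMD, acetonitrile lowers the barrier by 1.9 kcal/mol; toluene lowers it by 1.3 kcal/mol. Which of the two continuum models is used, the conductor-like one or SMD, moves the barrier by no more than 0.5 kcal/mol for either solvent. Charges are IAO charges. The labelled atoms are the ring nitrogen N5, the cyano-bearing ring carbon C4 and the ring methylene carbon C7; at them C4-C7 breaks and N5-C7 rises to a double bond. At the transition state the labelled atoms bear 0.15 e less charge, signs aside, than at the reactant end of the path. Take 100 steps computed alike whose labelled atoms bear over 0.10 e less charge, signs aside, at the transition state: acetonitrile in the conductor-like model lowers the barrier in 31 of them, leaves it about the same in 35 and raises it in 34; this step is among the 31 with the lower barrier; in SMD acetonitrile lowers this step's barrier. On the same geometries the more reliable ωB97M-V/def2-TZVP gives this step a gas-phase barrier of 32.8 kcal/mol.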